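At what point of its path does the saddle point of the step `COC(OC)[C:1](=[CH2:2])[N-:4][N+:9]#[C:6]c1ccccc1>>COC(OC)[C:1]1=[N:4][N:9]=[C:6](c2ccccc2)[CH2:2]1` lie, and where does that point stand among the steps of its class?

The one bond to be made is C6-C2, and no bond is broken outright. Around that new bond the others shift: N4-C1 rises to a double bond, C1-C2 drops to a single bond, and C6-N9 goes from the triple bond drawn in the reactant to the double bond drawn in the product. N4-N9 is drawn as a single bond on both sides of the arrow.

The reactant, `[CH2:2]=[C:1]([N-:4][N+:9]#[C:6]c1ccccc1)C(OC)OC`, is a neutral molecule with two formal charges: N4 is negative and N9 is positive. Its five reacting atoms lie in one unbranched sequence, C2, C1, N4, N9, C6, with a double bond between C2 and C1 and a triple bond between N9 and C6. The product, `COC(OC)[C:1]1=[N:4][N:9]=[C:6](c2ccccc2)[CH2:2]1`, has no formal charges and contains a five-membered ring with two adjacent nitrogen atoms. Going round that ring, C1 is double-bonded to N4, N4 singly bonded to N9, N9 double-bonded to C6, C6 singly bonded to C2, and C2 singly bonded back to C1.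

The step drawn here, read from left to right, is a 1,5-electrocyclisation of an N-vinyl nitrile imine.

Each reacting atom keeps the substituents it carries in the reactant. C1 bears the dimethoxymethyl group, whose central carbon holds one hydrogen and two methoxy groups. C2 is the methylene end of the vinyl unit and bears two hydrogens and no other group. C6 bears the phenyl group directly and holds no hydrogen. N4 and N9 bear no substituent at all: N4 is bonded to C1 and N9, and N9 to N4 and C6. The new bond C6-C2 therefore joins a carbon that carries a phenyl group to a carbon that carries two hydrogens. The phenyl group stands directly on one end of that bond, and the dimethoxymethyl group stands next to its other end, on C1.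

How far a bond has come means the share that it has made of its change in Wiberg bond order between the path's two ends; energies are electronic, at B3LYP-D3(BJ)/def2-SVP, in the gas phase, counted from the minimum at the reactant end of the path. The barrier comes to 17.5 kcal/mol, the reaction energy to -38.9 kcal/mol. At the saddle point C6-C2 measures 2.39 Å (bond order 0.33). There the forming bond has come 28% of its way; in its class, 104 steps computed alike, the median is 26% and eight of ten lie between 25% and 28%: this step lies at the upper edge of that span, within a point of its end. Cut in two at their median reaction energy, -39.9 kcal/mol, these steps stand so: the more downhill half has its saddle points at a median of 26%, the other half at 27%: within a point of each other: in this class the two halves do not part; this step is of the less downhill half. Three classes, computed alike and ordered by their median reaction energies, each with that median and, behind it, the median of how far the bonds have come at its saddle points: this step's class, 104 steps: -39.9 kcal/mol, 26%; a 1,3-dipolar cycloaddition of an azimine to an alkene, 202 steps: -29.3 kcal/mol, 39%; a four-electron ring opening of a 1-azetine, 330 steps: -6.0 kcal/mol, 47%. Within 2 points of the median of this step's class: there lie eight of ten or more of its steps, and so much a next step of the class has to allow for. B3LYP-D3(BJ)/def2-SVP puts this step's reaction energy too high: on the same geometries ωB97M-V/def2-TZVP gives -50.4 kcal/mol. At ωB97M-V/def2-TZVP the median reaction energy for this step's class would be about -51 kcal/mol in place of -39.9 kcal/mol.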